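Groups on the reacting atoms, read straight off the labelled reaction: `C[C:3]#[N+:5][S-:9].CC/[CH:8]=[CH:2]/C=O>>CC[C@H:8]1[S:9][N:5]=[C:3](C)[C@@H:2]1C=O`. The step drawn here, read from left to right, is a 1,3-dipolar cycloaddition of a nitrile sulfide to an alkene.

Start with the nitrile sulfide. Its reacting chain is C3, N5, S9. C3 carries a methyl group and is triple-bonded to N5. N5 has the formal positive charge and a single bond to S9. S9 is the terminal atom and has the formal negative charge. C3 and S9 are the two ends of the chain, and N5 stands between them with no substituent of its own.

The alkene partner is an aldehyde with five carbons in its chain, and its double bond joins C8 and C2. C8 carries an ethyl group and one hydrogen. C2 carries the formyl group and one hydrogen. As drawn, the ethyl and formyl groups stand on opposite sides of C2-C8. One alkene carbon therefore has an alkyl group on it, and the other has a carbonyl group attached directly.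

Two bonds form in this step. C3-C2 joins the methyl-bearing end of the chain to the formyl-bearing alkene carbon, and S9-C8 joins the sulfur end to the ethyl-bearing carbon. C2-C8 drops to a single bond. C3-N5, a triple bond in the nitrile sulfide, is a double bond in the product, and the formal charges on N5 and S9 are gone. What is new in the product is a five-membered ring with sulfur and nitrogen next to each other, with ethyl on the carbon bonded to S9, formyl on its neighbour C2, and methyl on C3.

Barriers from the complex of the two partners, in electronic energy, in the gas phase, on geometries optimised at B3LYP-D3(BJ)/def2-SVP. The two molecules first bind to a complex that lies 4.5 kcal/mol below them at B3LYP/def2-SVP; from the separated molecules the saddle point stands at 9.1 kcal/mol: the barriers here count from the complex, where the climb starts. The depth of the complex is no sharp number here: in a double-zeta basis close partners borrow each other's basis functions, and that lowers both the complex and the transition state by a few kcal/mol against the separated molecules. This step's barrier reads 13.6 kcal/mol at B3LYP/def2-SVP and 10.5 kcal/mol at B3LYP-D3(BJ)/def2-SVP, a move by -3.1 kcal/mol. Over 667 steps of the class, computed alike, that change has a median of -2.7 kcal/mol; its middle eight tenths run from -3.8 kcal/mol to -1.2 kcal/mol: this step lies inside that span. In eight of ten or more of these steps the class's median, added to the barrier at B3LYP/def2-SVP, gave the barrier at B3LYP-D3(BJ)/def2-SVP to within 1.5 kcal/mol: on a next step of the class computed alike allow for that much. For this step too the sum came within the allowance: 10.9 kcal/mol, 0.4 kcal/mol from its barrier at B3LYP-D3(BJ)/def2-SVP; taken as it is, the barrier at B3LYP/def2-SVP misses that at B3LYP-D3(BJ)/def2-SVP by 3.1 kcal/mol; this step is one of the 667 steps counted.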